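`O=c1o[cH:1][cH:8][cH:7][cH:5]1.C/[CH:4]=[CH:3]\Cl>>C[C@@H:4]1[C@H:5]2C(=O)O[C@H:1]([CH:8]=[CH:7]2)[C@@H:3]1Cl`

`O=c1o[cH:1][cH:8][cH:7][cH:5]1.CC/[CH:3]=[CH:4]\C>>CC[C@@H:3]1[C@H:1]2OC(=O)[C@H:5]([CH:7]=[CH:8]2)[C@@H:4]1C`

As drawn, from left to right, either reaction is a Diels-Alder reaction of a 2-pyrone with an alkene.

Both the chloro member and the ethyl member start from the same pyrone, `O=c1[cH:5][cH:7][cH:8][cH:1]o1`, a six-membered lactone ring made up of a carbonyl carbon, a ring oxygen and four further carbons. Of these, C1 is bonded to the ring oxygen and C5 to the carbonyl carbon, and the chain C1, C8, C7, C5 reacts as the diene. The partner in either member is an alkene with the double bond C4-C3, its two substituents drawn cis, and C4 bears a methyl group in both. Two bonds form in both reactions, C5-C4 and C1-C3, and no bond breaks outright. C5-C7, C8-C1 and C4-C3 each drop to a single bond, and C7-C8 rises to a double bond. The one group that is changed stands on C3: a chlorine atom in the chloro member, an ethyl group in the ethyl member. It is attached directly to a reacting atom, the carbon that gains the new bond to C1. Each product is a bridged bicyclic lactone with C1 and C5 as bridgeheads, joined by three bridges: the ester link, the C7-C8 double bond and the C4-C3 single bond. The chloro member's product, `C[C@H:4]1[C@@H:3](Cl)[C@H:1]2[CH:8]=[CH:7][C@@H:5]1C(=O)O2`, carries the chlorine on C3; the ethyl member's product, `CC[C@H]1[C@@H](C)[C@H]2C=C[C@@H]1OC2=O`, carries the ethyl group there.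

A barrier means, for both members, the height above the separated molecules; the geometries come from B3LYP-D3(BJ)/def2-SVP for both levels; every barrier below is an electronic energy in the gas phase; a gap is called only where it is larger than 1.0 kcal/mol.

The chloro member comes to a barrier of 17.7 kcal/mol at B3LYP-D3(BJ)/def2-SVP, the ethyl member to one of 16.3 kcal/mol; between the two lies a gap of 1.4 kcal/mol, the ethyl member being the lower.

At B3LYP-D3(BJ)/def2-TZVP, the chloro member has a barrier of 21.8 kcal/mol and the ethyl member one of 20.3 kcal/mol; the ethyl member's is the lower by 1.5 kcal/mol.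

Between B3LYP-D3(BJ)/def2-SVP and B3LYP-D3(BJ)/def2-TZVP the two barriers move by +4.1 kcal/mol (the chloro member) and +4.0 kcal/mol (the ethyl member): the gap (the ethyl member's barrier less the chloro member's) goes from -1.4 kcal/mol to -1.5 kcal/mol and so moves by 0.1 kcal/mol.

Taking the counted pairs of the class together, 178 pairs of 125 reactions, barriers move by 4.0 kcal/mol in the median, gaps by 0.4 kcal/mol, each taken without its sign; in eight of ten pairs the gap moves by 0.9 kcal/mol at most; of the 128 pairs whose gap is called at B3LYP-D3(BJ)/def2-SVP, the order is kept at B3LYP-D3(BJ)/def2-TZVP by 116, turned round by 1 and too close to call for 11; this pair is one of those counted.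

With a further pair of the class in view, what the gap is at B3LYP-D3(BJ)/def2-SVP serves as the estimate at B3LYP-D3(BJ)/def2-TZVP, and 0.9 kcal/mol is what eight of ten keep within; a single barrier is another matter: its median move, 4.0 kcal/mol, is at least twice the gap's, 0.4 kcal/mol; what is counted is how the change of level carries through a pair, not the error of either level.

With 0.1 kcal/mol, the move of this pair's gap lies within the 0.9 kcal/mol that eight of ten keep; and the order stands: the lower barrier is the ethyl member's at B3LYP-D3(BJ)/def2-SVP and at B3LYP-D3(BJ)/def2-TZVP.

How often such an estimate holds was counted on some computed cases of the class; for further cases it may hold less often.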